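Which groups sit on the reacting atoms of `Fc1ccccc1[C:1](=[O:5])[SiH3:8]>>Fc1ccccc1[C:1][O:5][SiH3:8]`? As drawn, C1 has three neighbours: O5, joined to it by a double bond; Si8, joined by a single bond; and a carbon of a benzene ring, also joined by a single bond. Si8 carries three hydrogens beside C1, and O5 has no other neighbour.

The step drawn here, read from left to right, is a 1,2-shift of silicon from carbon to oxygen in an acylsilane.

What stands next to the reacting atoms? The benzene ring has six carbons and two substituents. One is the acyl carbon C1. The other is a fluorine, on the ring carbon adjacent to the one that bears C1, in the ortho position. The four remaining ring carbons each carry a hydrogen. The ring and the fluorine take part in none of the bond changes between the two drawn structures, and neither structure carries a formal charge.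

Which bonds change? Three atoms are involved, C1, O5 and Si8, and each pair of them has a bond that changes. Si8-C1 breaks. Si8-O5 forms. C1-O5 drops to a single bond. Silicon has four neighbours on both sides of the arrow.

What is new in `Fc1ccccc1[C:1][O:5][SiH3:8]`? O5 now bears two atoms, C1 and Si8, each by a single bond. C1 now bears two groups, the fluorinated benzene ring and O5, and is drawn with two bonds and no hydrogen: a divalent carbon, a carbene.

On geometries from B3LYP-D3(BJ)/def2-SVP throughout: electronic energies in the gas phase, with barriers from the reactant at its lowest located minimum. -4.1 kcal/mol: by so much this step's barrier moves from B3LYP-D3(BJ)/def2-SVP, 36.6 kcal/mol, to B3LYP-D3(BJ)/def2-TZVP, 32.5 kcal/mol. Of its class 77 steps are computed alike: for them that move has a median of -3.6 kcal/mol, and eight of ten lie between -4.1 kcal/mol and -3.2 kcal/mol: this step lies at the lower edge of that span. What to allow for on a next step of this class computed alike: 0.5 kcal/mol around the barrier at B3LYP-D3(BJ)/def2-SVP with the class's median added, as in eight of ten or more of these steps. This step's own sum, 33.0 kcal/mol, misses its barrier at B3LYP-D3(BJ)/def2-TZVP by 0.5 kcal/mol: within the allowance; taken as it is, the barrier at B3LYP-D3(BJ)/def2-SVP misses that at B3LYP-D3(BJ)/def2-TZVP by 4.1 kcal/mol; this step is one of the 77 steps counted.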